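The bromo member is drawn as `C/[CH:4]=[CH:10]/Br.N#Cc1ccc([C:3](=[O:2])[O:6][OH:5])cc1>>C[C@H:4]1[C@H:10](Br)[O:5]1.N#Cc1ccc([C:3]([OH:2])=[O:6])cc1`, and the methyl member as `C/[CH:4]=[CH:10]/C.N#Cc1ccc([C:3](=[O:2])[O:6][OH:5])cc1>>C[C@@H:4]1[C@@H:10](C)[O:5]1.N#Cc1ccc([C:3]([OH:2])=[O:6])cc1`. The pair shown is made of two reactions of a single class: from left to right as drawn, an epoxidation of an alkene by a peracid (the Prilezhaev reaction) each time.

Both reactions start from the same peracid: a benzene ring with a cyano group para to the peroxy acid group, in which C3 bears a doubly bonded O2 and the chain O6-O5-H5. In both, the alkene has a double bond C4-C10, with a methyl group on C4. The right-hand side of each reaction holds an epoxide and a carboxylic acid on the same cyano-substituted ring. The epoxide is a three-membered ring of two carbons and one oxygen. Three bonds form in both reactions: C4-O5 and C10-O5 close the ring around O5, and H5-O2 places the acidic hydrogen on O2. Two bonds break: O5-H5 and O5-O6. C4-C10 drops to a single bond, C3-O2 drops to a single bond, and O6-C3 rises to a double bond. O5 thus belongs to the peracid on the left-hand side and to the epoxide on the right-hand side. The one group changed is the substituent on C10: a bromine atom in the bromo member, a methyl group in the methyl member. On the left-hand side this group stands on an alkene carbon, and on the right-hand side on a ring carbon of the epoxide, bonded to O5. On each side, it sits directly on an atom whose bonds change.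

For both members the reaction energy is taken between the separate, relaxed molecules of the two sides, right-hand side less left-hand side; reaction energies are ranked with their signs, the more negative being the lower, and not ranked at 1.0 kcal/mol or less apart; the four numbers rest on the structures optimised at B3LYP-D3(BJ)/def2-SVP; the four reaction energies are electronic energies, computed for the gas phase. The bromo member's reaction energy at M06-2X/def2-TZVP amounts to -55.4 kcal/mol, the methyl member's to -56.7 kcal/mol; the methyl member's reaction energy is the lower of the two, by 1.3 kcal/mol. At ωB97M-V/def2-TZVP the bromo member shows a reaction energy of -52.7 kcal/mol, the methyl member one of -53.6 kcal/mol; neither is named as the lower, since 0.9 kcal/mol is too close to call. On paper, the methyl member's reaction forwards and the bromo member's backwards add up to an exchange, whose energy is the methyl member's reaction energy less the bromo member's. The step from M06-2X/def2-TZVP to ωB97M-V/def2-TZVP changes the reaction energy of the bromo member by +2.7 kcal/mol and that of the methyl member by +3.1 kcal/mol; the difference was -1.3 kcal/mol and becomes -0.9 kcal/mol: a change of 0.4 kcal/mol. For this class the count runs over 570 pairs, which draw on 412 reactions: one reaction energy shifts by 3.1 kcal/mol and a pair's difference by 0.1 kcal/mol (median sizes); in eight pairs out of ten the difference changes by 0.4 kcal/mol at most; a lower member is named at M06-2X/def2-TZVP in 315 pairs; at ωB97M-V/def2-TZVP that member stays lower in 292, gives way in none, and the call is too close in 23; this pair is part of that count. If the pair is a new one of this class, take the difference at ωB97M-V/def2-TZVP to be its value at M06-2X/def2-TZVP: within 0.4 kcal/mol of that value eight times out of ten; of the 315 ranked pairs the ranking survives in 292; one reaction energy alone shifts by 3.1 kcal/mol in the median, at least double the 0.1 kcal/mol of a difference; the 0.4 kcal/mol reflects how the differences scatter, not how accurate either level is. This pair's own difference changes by 0.4 kcal/mol between the two settings, within the rule's 0.4 kcal/mol; the ranking that can be given at M06-2X/def2-TZVP, with the methyl member lower, is too close to call at ωB97M-V/def2-TZVP.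

How often such an estimate holds was counted on some computed cases of the class; for further cases it may hold less often.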